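`C1CC[CH:3]=[N+:1]([O-:9])C1.C/[CH:7]=[N:2]/C`

Five atoms form the ring in which the bonds change: C3, N1 and O9 of one partner, C7 and N2 of the other. The reaction as drawn is `C1CC[CH:3]=[N+:1]([O-:9])C1.C/[CH:7]=[N:2]/C>>C[C@@H:7]1[O:9][N:1]2CCCC[C@@H:3]2[N:2]1C`. The step drawn here, read from left to right, is a 1,3-dipolar cycloaddition of a nitrone to an imine. The nitrone `C1CC[CH:3]=[N+:1]([O-:9])C1` is a six-membered ring that contains N1, with a formal positive charge on N1, a formal negative charge on O9, and a double bond from N1 to C3, the ring carbon that carries one hydrogen. The imine `C/[CH:7]=[N:2]/C` is open-chain, with a methyl group on C7, a methyl group on N2, and a double bond between these two atoms. Two bonds form, C3-N2 and O9-C7, and each joins an atom of the nitrone to an atom of the imine. C3-N1 drops to a single bond, and N2-C7 drops to a single bond. In the product the six-membered ring and the new five-membered ring share C3-N1, the formal charges on N1 and O9 are absent, and C3 and C7 are stereocentres as drawn. The transition state is endo, with the methyl group on C7 pointing to the side of the dipole's middle atom, N1.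

The level is B3LYP-D3(BJ)/def2-SVP in the gas phase, the energies are given in electronic energy and a barrier is counted from the complex of the two partners, unless something else is named. By bond order is meant the Wiberg bond order in the IAO basis, by charge the IAO charge. The pairs to watch are C3 with N2 and O9 with C7. In the calculation, at 49% of the stretch of the path in which the bonds change, the electronic energy at B3LYP-D3(BJ)/def2-SVP in the gas phase is 17.2 kcal/mol above the complex of the two partners, with C3-N2 at 2.15 Å (bond order 0.29), O9-C7 at 2.03 Å (0.34). How high is the saddle point on this path? The calculation puts the climb at an 18.2 kcal/mol barrier in electronic energy above the complex of the two partners at B3LYP-D3(BJ)/def2-SVP in the gas phase. Beside it stands an 18.8 kcal/mol barrier in electronic energy above the complex of the two partners at ωB97M-V/def2-TZVP//B3LYP-D3(BJ)/def2-SVP in the gas phase. Where does the transition state lie? The transition state lies at 58% of the stretch of the path in which the bonds change. Is this transition state early or late? Early or late is judged here by the bond orders: on average the two forming bonds have come 46% of their way at the transition state (early under 40%, late over 60%), which makes it central; the place on the way, in per cent of the stretch, is a second measure. Do O9-C7 and C3-N2 change together or one after the other? Along the path O9-C7 and C3-N2 change together. Along the path the bonds change in one stage.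

The atoms to read next are again C3, N2, O9 and C7. In the calculation, at 98% of the stretch of the path in which the bonds change, the electronic energy at B3LYP-D3(BJ)/def2-SVP in the gas phase is 5.0 kcal/mol below the complex of the two partners, with C3-N2 at 1.58 Å (bond order 0.89), O9-C7 at 1.51 Å (0.88). At 98% of that stretch the path is not yet at its end: the energy there lies 9.7 kcal/mol above the minimum at the product end of the path. The calculation gives a reaction energy of -14.7 kcal/mol in electronic energy between the minima at the two ends of the path at B3LYP-D3(BJ)/def2-SVP in the gas phase.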